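`[H]/N=[CH:4]\[C:9](C)(C)[NH:6][NH:1]N`

A: C9 carries two methyl groups. Its other neighbours are the imine carbon C4 and N6. N6 is bonded to N1, and N1 carries a terminal amino group. The reaction as drawn is `[H]/N=[CH:4]\[C:9](C)(C)[NH:6][NH:1]N>>C[C:9](C)=[NH:6].[H]/N=[CH:4]\[NH:1]N`.

B: Which bonds have to change, going by that drawing?

A: N1-C4 forms, C9-C4 breaks and N6-N1 breaks. C9-N6 rises to a double bond. Two molecules come out: the imine of C9 and N6, and a chain in which C4 is bonded to N1. The reacting atoms C4, C9, N6 and N1 form a ring of four atoms at the transition state.

B: And what would one expect from these structures alone, with no calculation in hand?

A: The forecaster pictured a four-centre shift in a single concerted event. It reasoned that the nitrogen-nitrogen bond would be weaker than the carbon-carbon bond. It concluded that N6-N1 would change earlier along the path than C9-C4. It expected a single saddle with smoothly coupled motions and no intermediate, so the path should run in one stage. The transition state should sit roughly midway between reactant and product. The barrier should be softened by the weak nitrogen-nitrogen bond and by the methyl groups on C9.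

B: Now to the calculation. How do we count?

A: Energies are given in electronic energy at B3LYP-D3(BJ)/def2-SVP in the gas phase, unless something else is named, and a barrier is counted from the minimum at the reactant end of the path. Also, the bond orders are of Wiberg's kind, in the IAO basis. Look at N1 and C4: 1% into the stretch of the path in which the bonds change, the electronic energy at B3LYP-D3(BJ)/def2-SVP in the gas phase stands at 27.6 kcal/mol above the minimum at the reactant end of the path; N1-C4 is 2.06 Å long (bond order 0.18), C9-C4 is 1.56 Å long (0.93), N6-N1 is 1.40 Å long (1.03).

B: Do the bonds change together or one after the other?

A: Along the path C9-C4 lags behind N1-C4. N1-C4 reaches half of its change at 40% of the stretch of the path in which the bonds change, and C9-C4 reaches half of its change at 66% of that stretch. N6-N1 reaches half of its change at 55% of that stretch. The blind forecast that N6-N1 would change before C9-C4 along the path has the numbers leaning in its favour: they put N6-N1 ahead, though not by enough on every measure for a firm call. On the shape of the path, the forecast that the path would run in one stage holds: along the path the bonds change in one stage.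

B: Where does the transition state lie?

A: The transition state lies at 54% of the stretch of the path in which the bonds change. As for its position, the blind forecast that the transition state would be central holds: judged by how far the bond changes have come at the transition state, 46% on average (under 40% early, over 60% late), the transition state is central; the per cent of the stretch says where it lies on the way, which is another measure.

B: How high is the climb to that point?

A: The climb comes out as a barrier of 70.9 kcal/mol in electronic energy above the minimum at the reactant end of the path at ωB97M-V/def2-TZVP//B3LYP-D3(BJ)/def2-SVP in the gas phase. The path's own energies give a barrier of 63.6 kcal/mol in electronic energy above the minimum at the reactant end of the path at B3LYP-D3(BJ)/def2-SVP in the gas phase. The blind forecast of 36.0 kcal/mol for the barrier in electronic energy above the minimum at the reactant end of the path at B3LYP-D3(BJ)/def2-SVP in the gas phase was 27.6 kcal/mol too low.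

B: And N1-C4, C9-C4 and N6-N1 at that top?

A: 54% into the stretch of the path in which the bonds change, the electronic energy at B3LYP-D3(BJ)/def2-SVP in the gas phase stands at 63.6 kcal/mol above the minimum at the reactant end of the path; N1-C4 is 1.57 Å long (bond order 0.76), C9-C4 is 1.70 Å long (0.70), N6-N1 is 1.93 Å long (0.53). The point at 54% of that stretch is not the path's end: its energy stands 86.3 kcal/mol above the minimum at the product end of the path. The calculation gives a reaction energy of -22.7 kcal/mol in electronic energy between the minima at the two ends of the path at B3LYP-D3(BJ)/def2-SVP in the gas phase.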